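`CC(C)C[C:9]1=[C:4](C)[CH2:7]S[CH2:5]1>>CC(C)C[c:9]1[c:4](C)[cH:7]s[cH:5]1.[H][H]`

`C[C:4]1=[C:9](c2cccc(C#N)c2)[CH2:5]S[CH2:7]1>>C[c:4]1[c:9](-c2cccc(C#N)c2)[cH:5]s[cH:7]1.[H][H]`

As drawn, from left to right, either reaction is a loss of dihydrogen from a five-membered ring (a 1,4-elimination across the ring).

One change separates the two structures: the group on C9, an isobutyl group in the isobutyl member and a 3-cyanophenyl group in the 3-cyanophenyl member. The isobutyl group is tied to C9 through its methylene carbon; the 3-cyanophenyl group is tied to it through a carbon of its benzene ring, with the cyano group meta to that link. Everything else is shared. Each reactant is a dihydrothiophene: a five-membered ring of sulfur, C5, C9, C4 and C7, with sulfur bonded to C5 and C7, a double bond between C9 and C4, and a methyl group on C4. C5 and C7 each carry two hydrogens, among them H5 on C5 and H7 on C7. H5-C5 breaks, C7-H7 breaks, and H5-H7 forms. Drawn with alternating bonds, the new ring then has C5-C9 and C4-C7 each rise to a double bond, and C9-C4 drops to a single bond. The varied group sits on C9, a ring atom at the end of two of those ring bonds, next to C5, which gives up H5, and two bonds from C7. The products are dihydrogen and a thiophene carrying the methyl group on C4 and the varied group on C9.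

All barriers here come from one level, B3LYP-D3(BJ)/def2-SVP, in the gas phase; at 1.0 kcal/mol or less a gap counts as too close to call; the two barriers have the same kind of zero: the reactant at its lowest located minimum; no structure is optimised anew for the other kind of energy: geometries and harmonic frequencies are those of B3LYP-D3(BJ)/def2-SVP; for the free energies every molecule counts as an ideal gas at 1 atm and 298.15 K.

In electronic energy one finds a barrier of 60.4 kcal/mol for the isobutyl member and of 59.3 kcal/mol for the 3-cyanophenyl member: the two lie 1.1 kcal/mol apart, and the 3-cyanophenyl member has the lower barrier.

In free energy the barrier is 56.2 kcal/mol for the isobutyl member and 55.5 kcal/mol for the 3-cyanophenyl member; with 0.7 kcal/mol between the two, the barriers are too close to call.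

With the change of the kind of energy the isobutyl member's barrier moves by -4.2 kcal/mol and the 3-cyanophenyl member's by -3.8 kcal/mol; the gap, the 3-cyanophenyl member's barrier less the isobutyl member's, goes from -1.1 kcal/mol to -0.7 kcal/mol: a move of 0.4 kcal/mol.

Over 245 counted pairs, made of 213 reactions of this class, the sizes of the moves have these medians: 4.0 kcal/mol for a barrier, 0.3 kcal/mol for a gap; for eight of ten gaps the move is 0.6 kcal/mol or less; where the gap is called in electronic energy, in 72 pairs, the order holds in free energy in 52, turns in none and is too close to call in 20; this pair is one of those counted.

For a further pair of this class, carry the gap over from electronic energy to free energy unchanged and allow 0.6 kcal/mol, which covers eight cases of ten; a single barrier is another matter: its median move, 4.0 kcal/mol, is at least twice the gap's, 0.3 kcal/mol; the 0.6 kcal/mol comes from the spread of the gaps' moves and says nothing of the error of the harmonic treatment.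

This pair's gap moves by 0.4 kcal/mol, within the allowance of 0.6 kcal/mol; the order of the two is called in electronic energy and too close to call in free energy.

How often such an estimate holds was counted on some computed cases of the class; for further cases it may hold less often.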